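`C[CH:9]=[C:4]=O.C[Si](C)(C)OC[CH:5]=[O:3]`

Two bonds have to be made, C9-C5 and C4-O3. Nothing breaks outright: C9-C4 drops to a single bond, and C5-O3 drops to a single bond. The partners are the methyl ketene `C[CH:9]=[C:4]=O` and the aldehyde `C[Si](C)(C)OC[CH:5]=[O:3]`. In the ketene, C9 carries the methyl group and C4 carries the oxygen that stays as the carbonyl of the product. In the aldehyde, C5 carries the silyloxymethyl arm, and O3 is the aldehyde oxygen. The product `C[C@@H:9]1[C:4](=O)[O:3][C@@H:5]1CO[Si](C)(C)C` is a beta-lactone with a four-membered ring of C5, C9, C4 and O3. Each partner brings two atoms to that ring: C9 and C4 from the ketene, C5 and O3 from the aldehyde. The silicon end takes no part in any of this.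

The saddle point and the minima on both sides were optimised at B3LYP-D3(BJ)/def2-SVP, and every other level here is a single point on those geometries. Three questions matter to someone planning this ring closure. How high is the barrier, how much energy comes out once the ring stands, and how far do those numbers differ from level to level?

The level is B3LYP-D3(BJ)/def2-SVP in the gas phase and the energies are given in electronic energy, unless something else is named; a barrier is counted from the separated molecules. For this step the calculation has a barrier in electronic energy above the separated molecules at B3LYP-D3(BJ)/def2-SVP in the gas phase that comes to 17.4 kcal/mol. The overall step from the two molecules to the ring comes out as a reaction energy of -38.9 kcal/mol in electronic energy between the separate, relaxed molecules of the two sides at B3LYP-D3(BJ)/def2-SVP in the gas phase.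

Now for the single points, starting with B3LYP/6-31G(d). Here the step shows a barrier in electronic energy above the separated molecules at B3LYP/6-31G(d)//B3LYP-D3(BJ)/def2-SVP in the gas phase that comes to 24.1 kcal/mol. Its overall figure is a reaction energy of -31.5 kcal/mol in electronic energy between the separate, relaxed molecules of the two sides at B3LYP/6-31G(d)//B3LYP-D3(BJ)/def2-SVP in the gas phase. What is the shift in the barrier? Set against B3LYP-D3(BJ)/def2-SVP, B3LYP/6-31G(d)//B3LYP-D3(BJ)/def2-SVP raises the barrier, counted from the separated molecules, by 6.8 kcal/mol, both in electronic energy in the gas phase.

The last single point comes next. The same step now shows a barrier in electronic energy above the separated molecules at PBE0-D3(BJ)/def2-TZVP//B3LYP-D3(BJ)/def2-SVP in the gas phase that comes to 17.8 kcal/mol. For the overall step there is a reaction energy of -39.5 kcal/mol in electronic energy between the separate, relaxed molecules of the two sides at PBE0-D3(BJ)/def2-TZVP//B3LYP-D3(BJ)/def2-SVP in the gas phase. And the shift in the barrier this time? Set against B3LYP-D3(BJ)/def2-SVP, PBE0-D3(BJ)/def2-TZVP//B3LYP-D3(BJ)/def2-SVP moves the barrier, counted from the separated molecules, by 0.4 kcal/mol, which counts as about the same, both in electronic energy in the gas phase.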